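`C[C:7]([CH3:5])=[CH:10][CH-:9][N+:3]#[C:2]C#N>>C[C:7](=[CH2:5])/[CH:10]=[CH:9]\[N:3]=[CH:2]\C#N`

`C[C:7]([CH3:5])=[CH:10][CH-:9][N+:3]#[C:2]C1OCCO1>>C[C:7](=[CH2:5])/[CH:10]=[CH:9]\[N:3]=[CH:2]\C1OCCO1`

Each of the two reactions drawn here, read from left to right, is a [1,6] shift of hydrogen from a methyl group, cis to the dipole on the far carbon of the vinyl group, to the nitrile carbon of a C-vinyl nitrile ylide, giving a 2-azatriene.

The single change between the two structures lies in the group on C2: a cyano group in the cyano member, a 1,3-dioxolan-2-yl group in the 1,3-dioxolan-2-yl member. That second group is a saturated five-membered ring of three carbons and two oxygens, attached through the carbon between the two oxygens. Each reactant is a neutral molecule with separated formal charges: a negative charge on C9 and a positive charge on N3, which is triple-bonded to C2. C9 is joined to C10, and C10 is double-bonded to C7, which carries two methyl groups; C5 is one of them. In both reactions H5-C5 breaks and H5-C2 forms. C5-C7 rises to a double bond, C7-C10 drops to a single bond, and C10-C9 rises to a double bond, while the triple bond between the nitrogen and carbon of the ylide becomes a double bond. The varied group sits directly on C2, an atom that gains a bond. The other methyl group on C7 stays in place. Each product is an uncharged open chain with three double bonds in a row, ending at C2, which bears the former H5 and the varied group.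

The kind of energy and the medium stay the same throughout: electronic energy, in the gas phase; no lower barrier is named where the two lie within 1.0 kcal/mol; both members' barriers are counted from the reactant at its lowest located minimum; both levels use one set of geometries, optimised at B3LYP-D3(BJ)/def2-SVP.

For the cyano member the barrier at B3LYP-D3(BJ)/def2-SVP is 13.5 kcal/mol, for the 1,3-dioxolan-2-yl member it is 13.6 kcal/mol: 0.1 kcal/mol apart, and so too close to call.

At B3LYP-D3(BJ)/def2-TZVP, the cyano member has a barrier of 14.4 kcal/mol and the 1,3-dioxolan-2-yl member one of 15.8 kcal/mol; between the two lies a gap of 1.4 kcal/mol, the cyano member being the lower.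

With the change of level the cyano member's barrier moves by +0.9 kcal/mol and the 1,3-dioxolan-2-yl member's by +2.2 kcal/mol; taken as the 1,3-dioxolan-2-yl member's barrier less the cyano member's, the gap is +0.1 kcal/mol at B3LYP-D3(BJ)/def2-SVP and +1.4 kcal/mol at B3LYP-D3(BJ)/def2-TZVP, a move of 1.3 kcal/mol.

With 123 pairs of 113 reactions of this class counted, the sizes of the moves have these medians: 1.3 kcal/mol for a barrier, 0.3 kcal/mol for a gap; for eight of ten gaps the move is 0.6 kcal/mol or less; taken over the 40 pairs whose gap is called at B3LYP-D3(BJ)/def2-SVP: the same order at B3LYP-D3(BJ)/def2-TZVP in 31, the other order in none, too close to call in 9; this pair is one of those counted.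

Turning to a further pair of the class, the gap at B3LYP-D3(BJ)/def2-SVP stands for the gap at B3LYP-D3(BJ)/def2-TZVP, give or take 0.6 kcal/mol in eight cases of ten; the barriers themselves move at least twice as far: 1.3 kcal/mol in the median against 0.3 kcal/mol; none of these numbers says how accurate either level is.

This pair's own move of the gap, 1.3 kcal/mol, lies beyond the 0.6 kcal/mol that covers eight cases of ten; the order of the two is too close to call at B3LYP-D3(BJ)/def2-SVP and called at B3LYP-D3(BJ)/def2-TZVP, with the cyano member the lower.

How often such an estimate holds was counted on some computed cases of the class; for further cases it may hold less often.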